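`[O:9]=[N+:2]=[CH-:8].[H]/N=[CH:4]\N`

Let us start with the bonds. Two bonds have to be made, C4-C8 and O9-H4, and one has to be given up, C4-H4. The partners are `[O:9]=[N+:2]=[CH-:8]` and `[H]/N=[CH:4]\N`, and what we want at the end is `[H]/N=[C:4](N)/[CH:8]=[N:2]\[OH:9]`.

We read the drawing slowly. In the three-atom partner, C8 carries the formal negative charge, N2 the positive one, and O9 sits at the other end. In the amidine partner, C4 is the central carbon, bonded to an imine nitrogen, an amino nitrogen and the hydrogen H4. In the product, C4 holds C8 where it once held H4, and H4 has ended up on O9 as the hydroxyl hydrogen of an oxime. The atoms C4, C8, N2, O9 and H4 are the ones that take part, and H4 travels from one end of that set to the other.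

What is open? How high is the climb? Where on the path does the transition state lie? And does H4 leave C4 as it arrives at O9, or are these two separate events?

We need two conventions on the board. On the bonds, bond orders are Wiberg bond orders in the IAO basis. On the energies, energies are given in electronic energy at B3LYP-D3(BJ)/def2-SVP in the gas phase, unless something else is named, and a barrier is counted from the complex of the two partners.

Now we walk the path from the reactant end. The thing to look at is how close C8 stands to C4, how close O9 stands to H4, and what C4 still holds of its hydrogen: at 4% of the stretch of the path in which the bonds change the electronic energy at B3LYP-D3(BJ)/def2-SVP in the gas phase is 20.6 kcal/mol above the complex of the two partners, with C4-C8 at 2.33 Å (bond order 0.08), O9-H4 at 1.96 Å (0.04), C4-H4 at 1.10 Å (0.88).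

Next we ask for the top of the profile. In the calculation, the transition state lies at 66% of the stretch of the path in which the bonds change. The hydrogen and the carbon-carbon contact are again what we watch: at 66% of the stretch of the path in which the bonds change the electronic energy at B3LYP-D3(BJ)/def2-SVP in the gas phase is 40.2 kcal/mol above the complex of the two partners, with C4-C8 at 1.83 Å (bond order 0.52), O9-H4 at 1.58 Å (0.24), C4-H4 at 1.21 Å (0.66). The climb itself comes out as a 40.2 kcal/mol barrier in electronic energy above the complex of the two partners at B3LYP-D3(BJ)/def2-SVP in the gas phase. A single-point energy on the same geometries gives a 44.6 kcal/mol barrier in electronic energy above the complex of the two partners at ωB97M-V/def2-TZVP//B3LYP-D3(BJ)/def2-SVP in the gas phase.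

Then the question of H4. It has one bond to give up and one to take on, and both involve the same atom moving between C4 and O9. Computed bond orders show that along the path O9-H4 and C4-H4 change together. As for the shape of the profile, the path runs in one stage.

What remains is the product end. We look at where H4 now sits between its old carbon and its new oxygen, and at what has become of the contact between C4 and C8: at 96% of the stretch of the path in which the bonds change the electronic energy at B3LYP-D3(BJ)/def2-SVP in the gas phase is 12.7 kcal/mol above the complex of the two partners, with C4-C8 at 1.71 Å (bond order 0.82), O9-H4 at 1.05 Å (0.74), C4-H4 at 1.73 Å (0.12).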